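`C[c:8]1[n:4][n:5][cH:1][n:3][n:11]1.COC[C:10](C(=O)OC)=[CH2:9]>>COC[C@:10]1(C(=O)OC)[C@H:1]2[N:5]=[N:4][C@:8](C)([N:11]=[N:3]2)[CH2:9]1`

`C[c:8]1[n:4][n:5][cH:1][n:3][n:11]1.CC[C:10](C(=O)OC)=[CH2:9]>>CC[C@@:10]1(C(=O)OC)[C@H:1]2[N:5]=[N:4][C@:8](C)([N:11]=[N:3]2)[CH2:9]1`

Taken from left to right as drawn, each of the two reactions is a Diels-Alder reaction of an azine with an alkene or allene.

The methoxymethyl member and the ethyl member have the same ring on the left-hand side: six atoms, four nitrogens and two carbons, in the sequence C8, N4, N5, C1, N3, N11, with a methyl group on C8 and a hydrogen on C1. Beside that ring stands an alkene, whose methylene end C9 is double-bonded to C10, and C10 carries an ester group and the group that varies. The right-hand side of each reaction is a single molecule, a bicycle in which C1 and C8 are bridged three ways: through N5 and N4, through N3 and N11, and through C10 and C9.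

Two bonds form, C8-C9 and C1-C10, in both members. No link between two atoms is gone on the right-hand side, but the drawing changes along several of them. C9-C10 drops to a single bond. C8-N4, C8-N11, C1-N3 and C1-N5 each drop to a single bond. N4-N5 and N11-N3 each rise to a double bond.

The one group that is changed stands on C10. In the methoxymethyl member it is a methylene joined through an oxygen to a methyl group; in the ethyl member it is a methylene joined directly to a methyl group. On the left-hand side it sits on the alkene carbon C10. On the right-hand side it sits on C10 as a ring carbon, bonded to C1 and C9. On each side, then, the group stands on an atom whose bonds change, and the oxygen of the methoxymethyl member lies two bonds from C10.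

Only the kind of energy changes; level and medium stay B3LYP-D3(BJ)/def2-SVP and the gas phase; reaction energies are ranked with their signs, the more negative being the lower, and not ranked at 1.0 kcal/mol or less apart; a reaction energy is, for both members, the difference between the separate, relaxed molecules of the two sides, left-hand side subtracted from right-hand side; reactants and products keep the structures optimised at B3LYP-D3(BJ)/def2-SVP, where their harmonic frequencies are computed as well; free energy is meant at 298.15 K, with each molecule as an ideal gas at 1 atm; both reactions join two molecules into one; the entropy lost with the free motion of two molecules enters only the free energy, with a plus sign.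

Taken in electronic energy, the reaction energy is -21.4 kcal/mol in the methoxymethyl member's case and -19.7 kcal/mol in the ethyl member's; the methoxymethyl member's reaction energy is the lower of the two, by 1.7 kcal/mol.

In free energy, -0.8 kcal/mol is computed as the reaction energy of the methoxymethyl member, -0.2 kcal/mol as that of the ethyl member; with a difference of 0.6 kcal/mol no lower member is named.

The difference, the ethyl member's reaction energy less the methoxymethyl member's, is what a formal exchange would cost or give: the ethyl member's reaction forwards together with the methoxymethyl member's backwards.

The step from electronic energy to free energy changes the reaction energy of the methoxymethyl member by +20.6 kcal/mol and that of the ethyl member by +19.5 kcal/mol: the difference goes from +1.7 kcal/mol to +0.6 kcal/mol, a change of 1.1 kcal/mol.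

From 277 reactions of this class 319 pairs were formed and counted: one reaction energy shifts by 18.9 kcal/mol and a pair's difference by 0.6 kcal/mol (median sizes); in eight pairs out of ten the difference changes by 1.1 kcal/mol at most; ranking is possible in electronic energy for 233 pairs: in free energy the ranking comes out the same in 213, opposite in none, too close to call in 20; this pair is one of the pairs counted for the class.

On a further pair from this class, the difference in electronic energy is kept as the estimate in free energy, with 1.1 kcal/mol either way covering eight cases out of ten; the ranking is kept in 213 of 233 ranked pairs; single reaction energies are shifted at least twice as much, 18.9 kcal/mol against 0.6 kcal/mol in the median; the 1.1 kcal/mol reflects how the differences scatter, not how accurate the harmonic treatment is.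

Carried over unchanged, this pair's difference would be off by 1.1 kcal/mol, within the 1.1 kcal/mol allowed; and a ranking is possible in electronic energy (the methoxymethyl member lower) but not in free energy.

How often such an estimate holds was counted on some computed cases of the class; for further cases it may hold less often.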